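`Cl[C:2]#[CH:9].C[B:8](C)[Cl:3]`

Student's question: what happens, bond by bond, when the boron compound meets the alkyne here, and how high is the barrier?

Start with what is drawn. In the alkyne, a triple bond joins C2 and C9; C2 bears a chlorine and C9 bears a hydrogen. In the other molecule, B8 bears two methyl groups and Cl3. The step as drawn is `Cl[C:2]#[CH:9].C[B:8](C)[Cl:3]>>C[B:8](C)/[C:2](Cl)=[CH:9]\[Cl:3]`. As drawn, from left to right, this step is a haloboration of an alkyne, boron and the halogen adding to one side over four centres. On the right-hand side, B8 with its two methyl groups sits on C2, and Cl3 sits on C9. Reading the two sides against each other, C2-B8 forms, C9-Cl3 forms and B8-Cl3 breaks.

Now let us see what one might expect from these structures alone. The forecaster reasoned that the empty orbital on B8 would draw on the triple bond, and that positive charge would build on C9. The forecaster argued that nothing on C9 would stabilise that charge. The forecaster thought the chlorine on C2 would weaken the alkyne as a partner for boron. The forecaster judged that the two methyl groups would make B8 a softer Lewis acid. All of this should push the barrier up. The forecaster reasoned that the contact at C2-B8 would loosen B8-Cl3. It expected B8-Cl3 to run ahead of C9-Cl3, which would close only once the boron-chlorine bond was largely gone. The forecaster expected a path in two stages: attack by boron, then migration of the chlorine. The transition state should sit centrally on the path.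

Now we can follow the atoms with the calculation. Unless something else is named, an energy here is an electronic energy at B3LYP-D3(BJ)/def2-SVP in the gas phase, and a barrier is counted from the complex of the two partners. The charges are IAO charges and the bond orders are of Wiberg's kind, in the IAO basis. Look at the three bonds C2-B8, C9-Cl3 and B8-Cl3: at 2% of the stretch of the path in which the bonds change the electronic energy at B3LYP-D3(BJ)/def2-SVP in the gas phase is 7.6 kcal/mol above the complex of the two partners, with C2-B8 at 2.51 Å (bond order 0.07), C9-Cl3 at 2.83 Å (0.01), B8-Cl3 at 1.82 Å (1.07).

Where does the transition state lie? The transition state lies at 34% of the stretch of the path in which the bonds change. The blind forecast that the transition state would be central does not hold: the three forming and breaking bonds have made 39% of their change in bond order at the transition state, on average: by that measure (under 40% early, over 60% late) it is early; where it lies on the way, in per cent of the stretch, is another measure.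

How high does the path climb? The calculation gives a barrier of 24.9 kcal/mol in electronic energy above the complex of the two partners at ωB97M-V/def2-TZVP//B3LYP-D3(BJ)/def2-SVP in the gas phase. The path itself has a barrier of 23.1 kcal/mol in electronic energy above the complex of the two partners at B3LYP-D3(BJ)/def2-SVP in the gas phase. The blind forecast of 25.0 kcal/mol for the barrier in electronic energy above the complex of the two partners at B3LYP-D3(BJ)/def2-SVP in the gas phase was 1.9 kcal/mol too high, which counts as a hit.

Do the bonds change together or one after the other? The blind forecast that B8-Cl3 would change before C9-Cl3 along the path does not hold: along the path C9-Cl3 and B8-Cl3 change together. Take the two bonds at Cl3: C9-Cl3 is half changed at 45% of the stretch of the path in which the bonds change, and B8-Cl3 is half changed at 45% of that stretch. Turning to B8 and C2, C2-B8 is half changed at 31% of that stretch. At the transition state, C2-B8 is further along than C9-Cl3.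

How many stages does the path have? The blind forecast that the path would run in two stages does not hold: the path has a single stage.

Look once again at C2-B8, C9-Cl3 and B8-Cl3: at 98% of the stretch of the path in which the bonds change the electronic energy at B3LYP-D3(BJ)/def2-SVP in the gas phase is 12.7 kcal/mol below the complex of the two partners, with C2-B8 at 1.58 Å (bond order 0.93), C9-Cl3 at 1.78 Å (0.99), B8-Cl3 at 2.70 Å (0.12). The point at 98% of that stretch is not the path's end: its energy stands 3.9 kcal/mol above the minimum at the product end of the path. The step has a reaction energy in electronic energy between the minima at the two ends of the path at B3LYP-D3(BJ)/def2-SVP in the gas phase that comes to -16.6 kcal/mol.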